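`[CH:5]#[N+:8][S-:2].C[C:6](C)=[CH:7]OC(F)(F)F`

I need two new bonds: C5-C7 and S2-C6. Here is the step as drawn: `[CH:5]#[N+:8][S-:2].C[C:6](C)=[CH:7]OC(F)(F)F>>C[C:6]1(C)[S:2][N:8]=[CH:5][C@@H:7]1OC(F)(F)F`. As drawn, from left to right, this step is a 1,3-dipolar cycloaddition of a nitrile sulfide to an alkene.

I take the nitrile sulfide atom by atom. C5 carries one hydrogen and a triple bond to N8. N8 carries the formal plus charge. S2 is bonded to N8 and carries the formal minus charge. That gives a chain of three atoms, with C5 and S2 as its two ends. Now the alkene. C6 bears two methyl groups and a double bond to C7. C7 bears one hydrogen and the oxygen of the trifluoromethoxy group. That gives two atoms, C6 and C7. I join the ends: C5 goes to C7, S2 goes to C6. Three atoms from one partner and two from the other make a five-membered ring.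

I check the drawn product, `C[C:6]1(C)[S:2][N:8]=[CH:5][C@@H:7]1OC(F)(F)F`. It has that ring. C5-N8 is double there. C7-C6 drops to a single bond. N8 and S2 carry no formal charge there. C7 now has four different neighbours: hydrogen, oxygen, C5 and C6. C6 holds S2 and both methyl groups.

The structures are settled. Now I need numbers, and I fix their terms. Barriers are counted from the complex of the two partners; unless something else is named they are given in electronic energy, in the gas phase, at B3LYP-D3(BJ)/def2-SVP. Bond orders are Wiberg bond orders in the IAO basis.

Where does the transition state lie? The transition state comes at 27% of the stretch of the path in which the bonds change. How high is it? The calculation finds a barrier in electronic energy above the complex of the two partners at B3LYP-D3(BJ)/def2-SVP in the gas phase that comes to 16.0 kcal/mol. Beside it stands a barrier in electronic energy above the complex of the two partners at ωB97M-V/def2-TZVP//B3LYP-D3(BJ)/def2-SVP in the gas phase that comes to 19.0 kcal/mol. How much of their change have the two forming bonds made there? The two forming bonds have made 28% of their change in bond order at the transition state, on average: by that measure (under 40% early, over 60% late) it is early; where it lies on the way, in per cent of the stretch, is another measure. Along the path the bonds change in one stage.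

Where do C5, C7, S2 and C6 stand on the climb? At 26% of the stretch of the path in which the bonds change the electronic energy at B3LYP-D3(BJ)/def2-SVP in the gas phase is 16.1 kcal/mol above the complex of the two partners, with C5-C7 at 2.19 Å (bond order 0.29), S2-C6 at 2.90 Å (0.21). I move on to the other side of the transition state and read C5-C7 and S2-C6 again. At 73% of the stretch of the path in which the bonds change the electronic energy at B3LYP-D3(BJ)/def2-SVP in the gas phase is 9.9 kcal/mol below the complex of the two partners, with C5-C7 at 1.56 Å (bond order 0.93), S2-C6 at 2.49 Å (0.70). At 73% of that stretch the path is not yet at its end: the energy there lies 25.1 kcal/mol above the minimum at the product end of the path. The step as a whole has a reaction energy of -35.0 kcal/mol in electronic energy between the minima at the two ends of the path at B3LYP-D3(BJ)/def2-SVP in the gas phase. B3LYP-D3(BJ)/def2-SVP puts this step's reaction energy too high: on the same geometries ωB97M-V/def2-TZVP gives -44.0 kcal/mol.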